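The bonds to account for in `CO[C:4](=O)[CH-:9][N+:8](C)(C)[CH2:5][C:7](C(F)(F)F)=[CH2:3]>>CO[C:4](=O)[C@@H:9]([CH2:3][C:7](C(F)(F)F)=[CH2:5])[N:8](C)C`: C3-C9 forms and C5-N8 breaks. Reading the drawing, C9 bears the formal negative charge and the ester group. N8 bears the formal positive charge and two methyl groups, and C5 is the methylene that ties N8 to C7. C7 carries the trifluoromethyl group and the double bond to the methylene end C3. So the new bond to C9 lands on the end of that double bond, and the allyl unit is joined through the opposite end from the one it started with. In the product, C7-C5 rises to a double bond and C3-C7 drops to a single bond. N8 is a neutral amine nitrogen there, still on C9 with its two methyl groups, and the drawn charges are gone. The step drawn here, read from left to right, is a [2,3]-sigmatropic rearrangement of an allylic sulfonium or ammonium ylide.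

What stays open is numerical. How high is the saddle point at the level that located it? What do other levels give on those same structures? How far apart do the numbers lie? What reaction energy comes out at each level?

The saddle point and the minima on both sides come from optimisation at B3LYP-D3(BJ)/def2-SVP. B3LYP/def2-SVP and PBE0-D3(BJ)/def2-SVP are single points on those structures. Here the level is B3LYP-D3(BJ)/def2-SVP in the gas phase, energies are told in electronic energy and a barrier is measured from the reactant at its lowest located minimum, save where something else is named.

Barriers come next. Starting at the geometry's own level, the calculation finds a barrier of 8.4 kcal/mol at B3LYP-D3(BJ)/def2-SVP in the gas phase, in electronic energy, above the reactant at its lowest located minimum. The first single point gives a barrier of 8.9 kcal/mol at B3LYP/def2-SVP//B3LYP-D3(BJ)/def2-SVP in the gas phase, in electronic energy, above the reactant at its lowest located minimum. The second one returns a barrier of 10.2 kcal/mol at PBE0-D3(BJ)/def2-SVP//B3LYP-D3(BJ)/def2-SVP in the gas phase, in electronic energy, above the reactant at its lowest located minimum.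

Now the reaction energies, with the levels in the same order. The optimised minima give a -38.2 kcal/mol reaction energy at B3LYP-D3(BJ)/def2-SVP in the gas phase, in electronic energy, between the reactant and the product, each at its lowest located minimum. The first single point comes to a -40.7 kcal/mol reaction energy at B3LYP/def2-SVP//B3LYP-D3(BJ)/def2-SVP in the gas phase, in electronic energy, between the reactant and the product, each at its lowest located minimum. The second one yields a -39.2 kcal/mol reaction energy at PBE0-D3(BJ)/def2-SVP//B3LYP-D3(BJ)/def2-SVP in the gas phase, in electronic energy, between the reactant and the product, each at its lowest located minimum.

Last, the shifts of the barrier, with the dispersion term taken on its own. For that term, at B3LYP-D3(BJ)/def2-SVP, in electronic energy, the D3(BJ) dispersion term moves the barrier, counted from the reactant at its lowest located minimum, by 0.5 kcal/mol: the two values count as about the same. For the remaining level, going from B3LYP-D3(BJ)/def2-SVP to PBE0-D3(BJ)/def2-SVP//B3LYP-D3(BJ)/def2-SVP, in electronic energy in the gas phase, raises the barrier, counted from the reactant at its lowest located minimum, by 1.8 kcal/mol.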